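`CO[C:5]1=[C:8](OC)[C@H:6](OC)[C:3]1=O`

The four-membered ring of the reactant carries oxygen on every carbon: C3 holds the carbonyl oxygen, while C5, C6 and C8 each hold a methoxy group. C5 and C8 are joined by the ring's double bond, and C6 is the one ring carbon with a hydrogen, a stereocentre next to the carbonyl carbon. Drawn with its labels, the step is `CO[C:5]1=[C:8](OC)[C@H:6](OC)[C:3]1=O>>CO[C:5](/[C:8](OC)=[CH:6]/OC)=[C:3]=O`. Read across the arrow, C3-C6 breaks, C3-C5 rises to a double bond, C8-C6 rises to a double bond and C5-C8 drops to a single bond. The ring is gone on the right, and the open chain ends at C3, with double bonds to its oxygen and to C5. The step drawn here, read from left to right, is an electrocyclic ring opening of a cyclobutenone to a vinylketene.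

How high is the saddle point of this step, what separates its two ends in energy, and how far do these numbers differ from level to level? The saddle point and the minima on both sides were optimised at B3LYP-D3(BJ)/def2-SVP; every other level here is a single point on those geometries. Barriers are counted from the reactant at its lowest located minimum; unless something else is named they are given in electronic energy, in the gas phase, at B3LYP-D3(BJ)/def2-SVP. The calculation finds a 23.8 kcal/mol barrier in electronic energy above the reactant at its lowest located minimum at B3LYP-D3(BJ)/def2-SVP in the gas phase. The step as a whole carries a 14.5 kcal/mol reaction energy in electronic energy between the separate, relaxed molecules of the two sides at B3LYP-D3(BJ)/def2-SVP in the gas phase.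

The first single point keeps the basis set of the geometry's own level. It brings a 25.5 kcal/mol barrier in electronic energy above the reactant at its lowest located minimum at B3LYP/def2-SVP//B3LYP-D3(BJ)/def2-SVP in the gas phase. Beside it stands a 15.0 kcal/mol reaction energy in electronic energy between the separate, relaxed molecules of the two sides at B3LYP/def2-SVP//B3LYP-D3(BJ)/def2-SVP in the gas phase. In electronic energy in the gas phase, the change from B3LYP-D3(BJ)/def2-SVP to B3LYP/def2-SVP//B3LYP-D3(BJ)/def2-SVP raises the barrier, counted from the reactant at its lowest located minimum, by 1.7 kcal/mol.

The two remaining levels share one basis set, a different one from the first pair. The first of them brings a 28.8 kcal/mol barrier in electronic energy above the reactant at its lowest located minimum at M06-2X/def2-TZVP//B3LYP-D3(BJ)/def2-SVP in the gas phase. Its companion figure is a 15.9 kcal/mol reaction energy in electronic energy between the separate, relaxed molecules of the two sides at M06-2X/def2-TZVP//B3LYP-D3(BJ)/def2-SVP in the gas phase. In electronic energy in the gas phase, the change from B3LYP-D3(BJ)/def2-SVP to M06-2X/def2-TZVP//B3LYP-D3(BJ)/def2-SVP raises the barrier, counted from the reactant at its lowest located minimum, by 5.0 kcal/mol. The other one brings a 29.9 kcal/mol barrier in electronic energy above the reactant at its lowest located minimum at ωB97X-D/def2-TZVP//B3LYP-D3(BJ)/def2-SVP in the gas phase. With it comes a 19.2 kcal/mol reaction energy in electronic energy between the separate, relaxed molecules of the two sides at ωB97X-D/def2-TZVP//B3LYP-D3(BJ)/def2-SVP in the gas phase. In electronic energy in the gas phase, the change from B3LYP-D3(BJ)/def2-SVP to ωB97X-D/def2-TZVP//B3LYP-D3(BJ)/def2-SVP raises the barrier, counted from the reactant at its lowest located minimum, by 6.0 kcal/mol.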